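How high is the barrier of the step `C[C:6](/[CH:4]=[C:1](/c1cccc(F)c1)[CH:7]=[CH2:3])=[C:2]=O>>C[C:6]1=[CH:4][C:1](c2cccc(F)c2)=[CH:7][CH2:3][C:2]1=O`, and how does that number depend on the way it is quoted?

The one bond to be made is C2-C3, between the ketene carbon C2 and the methylene end C3, and no bond has to be broken outright. C2-C6, C4-C1 and C7-C3 each drop to a single bond, while C6-C4 and C1-C7 each rise to a double bond. The fluorophenyl group stays on C1, the methyl group stays on C6, and the carbon-oxygen double bond at C2 stays too. C2, C3, C7, C1, C4 and C6 make up the six-membered ring of `CC1=CC(c2cccc(F)c2)=CCC1=O`. The step drawn here, read from left to right, is a six-electron ring closure of a dienylketene to a cyclohexa-2,4-dienone.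

How high does the saddle point stand over the reactant? How far does that figure move from one kind of energy to the next, from one level to the next, and from one medium to the next?

For the answer, energies are given in electronic energy at ωB97M-V/def2-TZVP//B3LYP-D3(BJ)/def2-SVP in the gas phase, unless something else is named, and a barrier is counted from the minimum at the reactant end of the path. The calculation finds a barrier of 10.0 kcal/mol in electronic energy above the minimum at the reactant end of the path at ωB97M-V/def2-TZVP//B3LYP-D3(BJ)/def2-SVP in the gas phase.

The next kind of energy brings a barrier of 9.6 kcal/mol in electronic energy with zero-point energy above the minimum at the reactant end of the path at ωB97M-V/def2-TZVP//B3LYP-D3(BJ)/def2-SVP in the gas phase. Enthalpy comes next, with a barrier of 9.0 kcal/mol in enthalpy above the minimum at the reactant end of the path at ωB97M-V/def2-TZVP//B3LYP-D3(BJ)/def2-SVP in the gas phase.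

Next comes the activation quantity that stands in the exponent of a rate constant, the one that counts both heat and disorder at a given temperature. This step has a barrier of 10.8 kcal/mol in free energy (harmonic, 1 atm) above the minimum at the reactant end of the path at ωB97M-V/def2-TZVP//B3LYP-D3(BJ)/def2-SVP in the gas phase. A different treatment of the low modes brings a barrier of 10.5 kcal/mol in free energy (low modes after Grimme, 1 atm) above the minimum at the reactant end of the path at ωB97M-V/def2-TZVP//B3LYP-D3(BJ)/def2-SVP in the gas phase. The other standard state, with the same low modes, comes with a barrier of 10.5 kcal/mol in free energy (low modes after Grimme, 1 M) above the minimum at the reactant end of the path at ωB97M-V/def2-TZVP//B3LYP-D3(BJ)/def2-SVP in the gas phase.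

The geometries now stay as they are, and the method of the energy varies. In that comparison, the barrier in electronic energy above the minimum at the reactant end of the path in the gas phase, always with the saddle point and the minima on both sides as optimised at B3LYP-D3(BJ)/def2-SVP, comes to 6.3 kcal/mol at B3LYP-D3(BJ)/def2-SVP, 10.0 kcal/mol at M06-2X/6-311+G(d,p), 10.1 kcal/mol at ωB97X-D/6-311+G(d,p), 10.2 kcal/mol at ωB97X-D/def2-TZVP and 10.0 kcal/mol at ωB97M-V/def2-TZVP. Set against the level of the geometries, in electronic energy in the gas phase, the change from B3LYP-D3(BJ)/def2-SVP to M06-2X/6-311+G(d,p)//B3LYP-D3(BJ)/def2-SVP raises the barrier, counted from the minimum at the reactant end of the path, by 3.7 kcal/mol.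

Two continuum media close the comparison. For the first, going from the gas phase to the SMD (solvation model based on density) continuum model of acetonitrile at B3LYP-D3(BJ)/def2-SVP, in electronic energy, moves the barrier, counted from the minimum at the reactant end of the path, by 0.7 kcal/mol, which counts as about the same. For the second, going from the gas phase to the SMD (solvation model based on density) continuum model of toluene at B3LYP-D3(BJ)/def2-SVP, in electronic energy, moves the barrier, counted from the minimum at the reactant end of the path, by 0.4 kcal/mol, which counts as about the same.

The step has a reaction energy in electronic energy between the minima at the two ends of the path at ωB97M-V/def2-TZVP//B3LYP-D3(BJ)/def2-SVP in the gas phase that comes to -33.5 kcal/mol. It also has a reaction energy in electronic energy between the minima at the two ends of the path at B3LYP-D3(BJ)/def2-SVP in the gas phase that comes to -33.1 kcal/mol.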